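Let us start with what the drawing shows. The reactant is `C/N=C\N/C(N)=N/O`, with labels `C/N=[CH:2]\[NH:1]/[C:5](N)=[N:7]/O`. C2 is a carbon bearing one hydrogen, doubly bonded to a nitrogen that carries a methyl group, and singly bonded to N1. N1 carries a hydrogen and links C2 to C5. C5 bears an amino group and is doubly bonded to N7, and N7 carries a hydroxyl group. In the product, `[H]/[N:1]=[C:5](\N)[N:7](O)/[CH:2]=N\C`, C2 sits on N7.

So two bonds are redrawn at C2. C2-N7 forms and N1-C2 breaks. Around them, N1-C5 rises to a double bond and C5-N7 drops to a single bond. The reacting atoms N1, C5, N7 and C2 make a ring of four atoms at the transition state.

What would one anticipate from the structures alone? The forecaster reasoned that the lone pair on N7 attacks C2, and it reasoned that the doubly bonded nitrogen on C2 could take up electron density as N7 comes in. The forecaster thought that N1 departs acceptably because it becomes an imine nitrogen on C5, fed by the amino group. Against that, the forecaster argued that a four-membered arrangement and the lost conjugation of the chain should make the barrier a high one. The forecaster reasoned that the lone pair must engage C2 before the old bond can let go, so it expected C2-N7 to change before N1-C2. The forecaster judged the reaction to be near thermoneutral or mildly uphill, so it expected a central transition state. It also expected a smooth path in one stage.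

Now we walk the path. Two conventions go on the board before anything else: energies are given in electronic energy at B3LYP-D3(BJ)/def2-SVP in the gas phase, unless something else is named, and a barrier is counted from the minimum at the reactant end of the path. Also, the bond orders are of Wiberg's kind, in the IAO basis and the charges are IAO charges.

We look at C2 and its two nitrogen neighbours partway up the climb: at 24% of the stretch of the path in which the bonds change the electronic energy at B3LYP-D3(BJ)/def2-SVP in the gas phase is 27.2 kcal/mol above the minimum at the reactant end of the path, with C2-N7 at 2.16 Å (bond order 0.11), N1-C2 at 1.51 Å (0.91).

Where does the top lie? The calculation says that the transition state comes at 48% of the stretch of the path in which the bonds change. On the position: the blind forecast that the transition state would be central holds: judged by how far the bond changes have come, the transition state is central.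

How high is the top? The calculation gives a barrier in electronic energy above the minimum at the reactant end of the path at B3LYP-D3(BJ)/def2-SVP in the gas phase that comes to 46.6 kcal/mol. Beside it, on the same geometry, stands a barrier in electronic energy above the minimum at the reactant end of the path at ωB97M-V/def2-TZVP//B3LYP-D3(BJ)/def2-SVP in the gas phase that comes to 47.7 kcal/mol. On the height: the blind forecast of 36.0 kcal/mol for the barrier in electronic energy above the minimum at the reactant end of the path at B3LYP-D3(BJ)/def2-SVP in the gas phase was 10.6 kcal/mol too low.

Next, the midpoints of the two bonds at C2. The calculation finds that C2-N7 is half changed at 50% of the stretch of the path in which the bonds change, and that N1-C2 is half changed at 45% of that stretch. On the sequence: the blind forecast that C2-N7 would change before N1-C2 along the path stays open: the calculation does not settle it.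

Then the shape of the profile as a whole: the forecast that the path would run in one stage holds: the path runs in one stage.

Finally we look at where C2 has come to rest between its two nitrogens at the product end: at 100% of the stretch of the path in which the bonds change the electronic energy at B3LYP-D3(BJ)/def2-SVP in the gas phase is 13.4 kcal/mol above the minimum at the reactant end of the path, with C2-N7 at 1.46 Å (bond order 0.94), N1-C2 at 2.66 Å (0.02).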